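`NC(=O)[CH:2]=[CH2:1].Fc1cc(F)cc([C:3](=[O:8])[O:10][OH:5])c1>>NC(=O)[C@H:2]1[CH2:1][O:5]1.Fc1cc(F)cc([C:3]([OH:8])=[O:10])c1`

`FC(F)(F)C(F)(F)[CH:2]=[CH2:1].Fc1cc(F)cc([C:3](=[O:8])[O:10][OH:5])c1>>FC(F)(F)C(F)(F)[C@@H:2]1[CH2:1][O:5]1.Fc1cc(F)cc([C:3]([OH:8])=[O:10])c1`

The pair shown is made of two reactions of a single class: from left to right as drawn, an epoxidation of an alkene by a peracid (the Prilezhaev reaction) each time.

One change separates the two structures: the group on C2, a carbamoyl group in the carbamoyl member and a pentafluoroethyl group in the pentafluoroethyl member. Left-hand side of each: a terminal alkene carrying that group, plus one and the same peracid, an aryl ring with two fluorines and a peroxy acid chain. Atoms to keep straight there: the alkene carbons C1 and C2; in the peracid, the carbonyl carbon C3 with its carbonyl oxygen O8, then O10, then O5 with H5 on it. Right-hand side of each: an epoxide, a three-membered ring carrying the group, plus the carboxylic acid. Same bond changes in both members. New on the right: C1-O5, C2-O5 and H5-O8. Gone from the left: O5-H5 and O5-O10. C1-C2 drops to a single bond, C3-O8 drops to a single bond, and O10-C3 rises to a double bond. The changed group sits directly on C2, an atom whose bonds change, on both sides: on the alkene carbon on the left, on the ring carbon next to C1 and O5 on the right.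

Both reaction energies are defined alike: the difference between the separate, relaxed molecules of the two sides, with the left-hand side subtracted; the reaction energies compared are electronic ones, for the gas phase; two reaction energies within 1.0 kcal/mol of each other are too close to call; otherwise the more negative one is named as the lower; the four numbers rest on the structures optimised at B3LYP-D3(BJ)/def2-SVP.

The carbamoyl member's reaction energy at B3LYP-D3(BJ)/def2-SVP amounts to -49.5 kcal/mol, the pentafluoroethyl member's to -47.7 kcal/mol: the carbamoyl member is lower in reaction energy by 1.8 kcal/mol.

For the reaction energy at ωB97M-V/def2-TZVP the calculation returns -51.4 kcal/mol for the carbamoyl member and -48.8 kcal/mol for the pentafluoroethyl member: the carbamoyl member is lower in reaction energy by 2.6 kcal/mol.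

The difference, the pentafluoroethyl member's reaction energy less the carbamoyl member's, is itself a reaction energy: that of a formal exchange, the pentafluoroethyl member's reaction run forwards and the carbamoyl member's run backwards.

The carbamoyl member's reaction energy shifts by -1.9 kcal/mol between B3LYP-D3(BJ)/def2-SVP and ωB97M-V/def2-TZVP; the pentafluoroethyl member's shifts by -1.1 kcal/mol; with its sign, the difference is +1.8 kcal/mol before and +2.6 kcal/mol after the change, 0.8 kcal/mol apart.

The count for this class covers 570 pairs built from 412 reactions: signs aside, the median is 1.8 kcal/mol for a reaction energy's shift and 0.2 kcal/mol for a difference's change, and 0.5 kcal/mol bounds the change in eight pairs out of ten; 314 pairs can be ranked at B3LYP-D3(BJ)/def2-SVP, and at ωB97M-V/def2-TZVP the ranking is unchanged in 289, reversed in none and lost, as too close, in 25; this pair is part of that count.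

On a further pair from this class, no correction is applied: the difference at B3LYP-D3(BJ)/def2-SVP is taken over at ωB97M-V/def2-TZVP, and eight times out of ten that misses by 0.5 kcal/mol or less; the lower member stays the lower in 289 of 314 pairs that can be ranked; for a single reaction energy the median shift is 1.8 kcal/mol, two times the difference's 0.2 kcal/mol or more; agreement between the two settings is counted; the accuracy of either level is a separate matter.

The rule, applied to this pair, misses by 0.8 kcal/mol, outside the 0.5 kcal/mol allowed; the carbamoyl member stays the lower member, at B3LYP-D3(BJ)/def2-SVP and at ωB97M-V/def2-TZVP.

How often such an estimate holds was counted on some computed cases of the class; for further cases it may hold less often.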